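The problem as it is set. Given is the step `[H]/N=[N:5]/[CH:6]=N/[H].N[CH:9]=[O:1]>>[H]/N=[CH:6]\[O:1][CH:9](N)/[N:5]=N/[H]`. Unless something else is named, an energy here is an electronic energy at B3LYP-D3/TZVP in the gas phase, and a barrier is counted from the separate reactants, each as the data set optimised it on its own. The energies are the RGD1 data set's own, at B3LYP-D3/TZVP; the set assigned the saddle point to this reaction with a trained classifier and reports no path followed from it at a DFT level; bond orders and charges are ours, at B3LYP-D3(BJ)/def2-SVP on the data set's geometries. How high is the barrier, and where does the transition state stand between the two sides?

I read the structures. One reactant is `[H]/N=[N:5]/[CH:6]=N/[H]`. In it N5 is bonded to C6. N5 has a double bond to an outer nitrogen. C6 has a double bond to its own outer nitrogen. The other reactant is `N[CH:9]=[O:1]`. There C9 carries an amino group and a double bond to O1.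

Now the product, `[H]/N=[CH:6]\[O:1][CH:9](N)/[N:5]=N/[H]`. It is one molecule. I list what differs. C9-N5 forms. O1-C6 forms. C6-N5 breaks. C9-O1 drops to a single bond. So the carbonyl unit is set between C6 and N5. The four atoms O1, C9, N5 and C6 make a ring of four at the saddle point. That fixes the kind of transition state. I move on.

What would one guess for the height? The forecaster reasoned that the nitrogen and the oxygen could act through their lone pairs, and it thought that this should ease the ring closure. It also expected costs from the loss of the carbonyl double bond, from broken conjugation in the nitrogen chain and from the tight ring. Weighing these, the forecaster judged the climb to be high yet still within reach of a heteroatom exchange.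

For this step the calculation gives a 45.3 kcal/mol barrier in electronic energy at B3LYP-D3/TZVP in the gas phase (above the separate reactants, each as the data set optimised it on its own). On the height, the blind forecast of 36.0 kcal/mol for the barrier in electronic energy at B3LYP-D3/TZVP in the gas phase (above the separate reactants, each as the data set optimised it on its own) came out 9.3 kcal/mol too low.

Next I need the two sides against each other. The calculation gives a reaction energy of -2.0 kcal/mol in electronic energy at B3LYP-D3/TZVP in the gas phase (between the molecules of the two sides, each as the data set optimised it on its own). For the way back it gives a 47.3 kcal/mol reverse barrier in electronic energy at B3LYP-D3/TZVP in the gas phase (above the product as the data set optimised it on its own).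

Now the geometry of the ring. The forecaster pictured the oxygen as the driving nucleophile, pushed by the amino group. It expected the attack of O1 on C6 to be the further developed of the two new contacts. It thought that the nitrogen contact to C9 would be of nearly equal length.

The saddle point of the calculation has lengths of 1.56 Å for C9-N5 and 1.80 Å for O1-C6 and 1.75 Å for C6-N5 at the transition state. On the nitrogen contact, the forecast of 1.87 Å for C9-N5 came out 0.31 Å too long. On the oxygen contact, the forecast of 1.92 Å for O1-C6 came out 0.12 Å too long, which counts as a hit.

Lengths of unlike bonds are hard to weigh against each other. I turn to bond orders. A word on terms: by bond order is meant the Wiberg bond order in the IAO basis, by charge the IAO charge, at B3LYP-D3(BJ)/def2-SVP on the data set's geometries. On the two new bonds, the bond order of C9-N5 at the transition state, 0.79, is larger than that of O1-C6, 0.46. On how far each has come: C9-N5 stands at 84% of its change in bond order at the transition state, and O1-C6 stands at 46% of its change in bond order. For the bond that breaks, C6-N5 stands at 52% of its change in bond order. The carbonyl bond is the fourth side of the ring, and the calculation gives C9-O1 with a bond order of 1.08.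

Which of the new bonds is further along? At the transition state, O1-C6 is less advanced than C9-N5. The forecaster's guess that the attack of O1 on C6 would be the further developed did not hold. Against the breaking bond, at the transition state, C6-N5 is less advanced than C9-N5.

Last question, the position. Over the ring as a whole, the three forming and breaking bonds have made 61% of their change in bond order on average at the transition state. I commit: the transition state is late.

The answer: a barrier of 45.3 kcal/mol in electronic energy at B3LYP-D3/TZVP in the gas phase (above the separate reactants, each as the data set optimised it on its own); a late transition state.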